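`C[C:1]([O:6][C@@H:7](C(N)=O)[CH:9]=[CH2:5])=[CH2:8]>>C[C:1](=[O:6])[CH2:8][CH2:5]/[CH:9]=[CH:7]\C(N)=O`

`CNC(=O)[C@@H:7]([CH:9]=[CH2:5])[O:6][C:1](C)=[CH2:8]>>CNC(=O)/[CH:7]=[CH:9]\[CH2:5][CH2:8][C:1](C)=[O:6]`

The pair shown is made of two reactions of a single class: from left to right as drawn, a Claisen-type [3,3]-sigmatropic rearrangement of an allyl vinyl or allyl aryl ether, sulfide or amine each time.

The single change between the two structures is one methyl group on the amide nitrogen: the carbamoyl member has two hydrogens there, the methylcarbamoyl member one hydrogen and one methyl group. On the left-hand side of each reaction stands an ether in which O6 links C1 to C7. C1 carries a methyl group and is double-bonded to the methylene end C8; C7 carries the amide group, one hydrogen and C9, which is double-bonded to the methylene end C5. On the right-hand side stands an open chain with a methyl ketone at one end and the amide group at the other, its atoms running C1, C8, C5, C9, C7. In both members the right-hand side has the new bond C8-C5, and O6-C7 is lost. C1-O6 rises to a double bond and C7-C9 rises to a double bond; C8-C1 drops to a single bond and C9-C5 drops to a single bond. The amide group is attached directly to C7 on both sides, and C7 is an atom whose bonds change. The methyl group that tells the two members apart stands further off, on the nitrogen, with the carbonyl carbon between that nitrogen and C7.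

The reaction energies compared are electronic ones, from the single level B3LYP-D3(BJ)/def2-SVP; the same structures, those optimised in the gas phase, are used in both media; which member has the lower, that is the more negative, reaction energy is said only for differences above 1.0 kcal/mol; right-hand side less left-hand side, taken between the reactant and the product, each at its lowest located minimum: that is either member's reaction energy. The carbamoyl member has a reaction energy of -24.4 kcal/mol in the gas phase, the methylcarbamoyl member one of -22.5 kcal/mol: the carbamoyl member is lower in reaction energy by 1.9 kcal/mol. The reaction energies in a conductor-like polarizable continuum model of toluene are -25.3 kcal/mol (the carbamoyl member) and -23.8 kcal/mol (the methylcarbamoyl member), so that the carbamoyl member lies 1.5 kcal/mol lower. The difference, the methylcarbamoyl member's reaction energy less the carbamoyl member's, is itself a reaction energy: that of a formal exchange, the methylcarbamoyl member's reaction run forwards and the carbamoyl member's run backwards. Between the gas phase and the conductor-like model of toluene the shifts in reaction energy are -0.9 kcal/mol for the carbamoyl member, -1.3 kcal/mol for the methylcarbamoyl member; that takes the difference from +1.9 kcal/mol to +1.5 kcal/mol: a change of 0.4 kcal/mol. In this class, where 1,477 pairs of 1,515 reactions are counted, this change of medium shifts a reaction energy by 0.6 kcal/mol and the difference within a pair by 0.3 kcal/mol, median sizes; in eight pairs out of ten the difference changes by at most 0.6 kcal/mol; a lower member can be named in the gas phase in 1,083 pairs: in the conductor-like model of toluene the same member is lower in 1,015, the other in none, and the call is too close in 68; this pair was itself counted. In the case of one more pair from this class, take the difference in the conductor-like model of toluene to be its value in the gas phase: within 0.6 kcal/mol of that value eight times out of ten; the ranking is kept in 1,015 of 1,083 ranked pairs; one reaction energy alone shifts by 0.6 kcal/mol in the median, at least double the 0.3 kcal/mol of a difference; the counts compare one setting with the other and give no verdict on the continuum model. For this pair the rule is off by 0.4 kcal/mol, a miss within the 0.6 kcal/mol that covers eight pairs in ten; the ranking is the same both times: the carbamoyl member lies lower in the gas phase and in the conductor-like model of toluene.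

How often such an estimate holds was counted on some computed cases of the class; for further cases it may hold less often.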